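Question: given only the drawn structures of `[H]/N=[C:6](\C)[CH2:5][C:9]1(C)O[C:3]1=C>>[H]/N=[C:6](\C)[C:3](=C)O[C:9](C)=[CH2:5]`, how high is the barrier, and what does the transition state look like?

The forecaster could see the two structures, the list of changing bonds, the level and the medium; it could see no number of the calculation. The reactant `[H]/N=[C:6](\C)[CH2:5][C:9]1(C)O[C:3]1=C` holds a three-membered ring made of C9, an oxygen atom and C3. C3 carries a methylene group outside the ring. C9 carries a methyl group and the methylene carbon C5, and C5 is bonded to the imine carbon C6. In the product `[H]/N=[C:6](\C)[C:3](=C)O[C:9](=[CH2:5])C` the ring is gone. C3-C9 breaks and C6-C5 breaks, while C3-C6 forms and C9-C5 rises to a double bond. The imine group therefore stands on C3 in the product, and the oxygen atom joins two alkene carbons. The four reacting carbons make a ring of four atoms at the transition state.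

The forecaster reasoned that a closed loop of four centres is electronically unfavourable, so it expected a costly climb. It thought that two features would soften the cost. The ring bond was thought to be helped in its cleavage by the small ring, by the oxygen lone pair and by the methylene group on C3. The forecaster argued that the carbon-nitrogen double bond of the migrating group could take up electron density, which would help that group bridge its old and its new carbon. The forecaster concluded that the opening of the ring would run ahead of the migration, so the ring bond should be stretched further than the bond to the migrating carbon. It expected both breaking bonds to be clearly stretched at the saddle point. The forecaster judged the transition state to be central.

Now the calculation, geometry first. The saddle point shows 2.27 Å for C3-C9 and 1.59 Å for C6-C5 and 2.12 Å for C3-C6 at the transition state. To weigh these distances a bond-order measure is needed: charges are IAO charges and bond orders are Wiberg bond orders in the IAO basis, at B3LYP-D3(BJ)/def2-SVP on the data set's geometries. On the ring bond, C3-C9 stands at 81% of its change in bond order at the transition state. On the bond to the migrating carbon, C6-C5 stands at 11% of its change in bond order, and for the new bond C3-C6 stands at 34% of its change in bond order. The fourth changing bond shows a bond order of 1.10 for C9-C5. Across the set, the three forming and breaking bonds have made 42% of their change in bond order on average. The charges at the two ends of that fourth bond are 0.30 e on C9 and -0.30 e on C5.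

The energies need a convention: barriers are counted from the reactant as the data set optimised it on its own; unless something else is named they are given in electronic energy, in the gas phase, at B3LYP-D3/TZVP. The energies are the RGD1 data set's own, at B3LYP-D3/TZVP; the set assigned the saddle point to this reaction with a trained classifier and reports no path followed from it at a DFT level; bond orders and charges are ours, at B3LYP-D3(BJ)/def2-SVP on the data set's geometries. The data set lists this step in the opposite direction: the side told here as the reactant is the one that it lists as the product, and the barrier told here is counted from the data set's own energies of the saddle point and of that side. The calculation gives a 55.7 kcal/mol barrier in electronic energy at B3LYP-D3/TZVP in the gas phase (above the reactant as the data set optimised it on its own). Between the two sides it gives a reaction energy in electronic energy at B3LYP-D3/TZVP in the gas phase (between the molecules of the two sides, each as the data set optimised it on its own) that comes to -12.6 kcal/mol. For the way back it gives a reverse barrier in electronic energy at B3LYP-D3/TZVP in the gas phase (above the product as the data set optimised it on its own) that comes to 68.4 kcal/mol.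

The verdicts come item by item. On the look of the saddle point: the blind forecast that the transition state would be central holds: the transition state is central. On the ring bond: the blind forecast of 2.10 Å for C3-C9 at the transition state was 0.17 Å too short. On the bond to the migrating carbon: the forecast of 2.05 Å for C6-C5 was 0.46 Å too long. On the height of the climb: the blind forecast of 42.0 kcal/mol for the barrier in electronic energy at B3LYP-D3/TZVP in the gas phase (above the reactant as the data set optimised it on its own) was 13.7 kcal/mol too low.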